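`CC(C)C[CH2:7][S:4][S@@:3](C(C)C)=[O:9]`

Five atoms form the ring in which the bonds change: H7, C7, S4, S3 and O9, closing from O9 back to H7. Nothing here is taken on trust, and the drawing comes first: `CC(C)C[CH2:7][S:4][S@@:3](C(C)C)=[O:9]>>CC(C)C[CH:7]=[S:4].CC(C)[S:3][OH:9]`. As drawn, from left to right, this step is a syn elimination of a thiosulfinate over five centres, giving a thiocarbonyl compound and a sulfenic acid.

On the left, C7 carries H7 and an isobutyl group and is joined to S4. S4 is joined to S3, and S3 carries O9 and an isopropyl group. On the right stand two molecules: in one, C7 and S4 share a double bond; in the other, S3 carries the isopropyl group and O9, and O9 carries the former H7. Three bonds are drawn to form or break: H7-O9 forms, H7-C7 breaks, S4-S3 breaks. C7-S4 rises to a double bond, and S3-O9 drops to a single bond.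

A reader can check all of that by eye. The drawing leaves open how far each of these bonds has moved at any point on the way, and what that costs in energy. One convention holds from here on: what follows is electronic energy at B3LYP-D3(BJ)/def2-SVP in the gas phase, with each barrier counted from the minimum at the reactant end of the path, wherever nothing else is named. For the bonds, bond orders are Wiberg bond orders in the IAO basis and charges are IAO charges.

H7 stands between C7 and O9 in the ring. What separates H7 from O9 and from C7 on the climb, and what does S4-S3 measure there? Once 24% of the stretch of the path in which the bonds change lies behind, the electronic energy at B3LYP-D3(BJ)/def2-SVP in the gas phase has come to 6.7 kcal/mol above the minimum at the reactant end of the path; H7-O9 measures 1.73 Å (bond order 0.10), H7-C7 measures 1.12 Å (0.83), S4-S3 measures 2.47 Å (0.64).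

Now the saddle point itself. Where does the transition state lie? 50% of the stretch of the path in which the bonds change lies before the transition state. How much of the bond change does that position carry? The three forming and breaking bonds have made 54% of their change in bond order at the transition state, on average: by that measure (under 40% early, over 60% late) it is central; where it lies on the way, in per cent of the stretch, is another measure. How high does the path stand there? The calculation finds a barrier that comes to 16.6 kcal/mol in electronic energy above the minimum at the reactant end of the path at B3LYP-D3(BJ)/def2-SVP in the gas phase. A second calculation gives a barrier that comes to 27.7 kcal/mol in electronic energy above the minimum at the reactant end of the path at ωB97M-V/def2-TZVP//B3LYP-D3(BJ)/def2-SVP in the gas phase.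

H7 is the atom shared by H7-C7 and H7-O9. Does one of these bonds move ahead of the other, or do they keep pace? Along the path H7-C7 and H7-O9 change together. And S4-S3: by which point of the stretch has it made half of its change? S4-S3 has made half of its change by 50% of the stretch of the path in which the bonds change.

What do H7-O9, H7-C7 and S4-S3 measure beyond the transition state? Once 97% of the stretch of the path in which the bonds change lies behind, the electronic energy at B3LYP-D3(BJ)/def2-SVP in the gas phase has come to 9.0 kcal/mol above the minimum at the reactant end of the path; H7-O9 measures 0.99 Å (bond order 0.79), H7-C7 measures 1.98 Å (0.07), S4-S3 measures 2.88 Å (0.15). For the whole step the calculation arrives at a reaction energy of 7.5 kcal/mol in electronic energy between the minima at the two ends of the path at B3LYP-D3(BJ)/def2-SVP in the gas phase. Oxidised sulfur needs a larger basis than def2-SVP. With the geometries unchanged, a better level, ωB97M-V/def2-TZVP, gives this step a reaction energy of +16.7 kcal/mol.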